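`O=[c:1]1[o:7][n:5][c:6](-[c:9]2cccc(Cc3ccccc3)c2)[o:8]1`

In the starting molecule, C6 of the heterocycle carries a benzene ring through C9, that benzene ring carries a benzyl group meta to C9, and C1 carries a carbonyl oxygen outside the heterocycle. Drawn out, the whole step is `O=[c:1]1[o:7][n:5][c:6](-[c:9]2cccc(Cc3ccccc3)c2)[o:8]1>>O=[C:1]=[O:7].c1ccc(Cc2ccc[c:9]([N:5]=[C:6]=[O:8])c2)cc1`. The step drawn here, read from left to right, is a loss of carbon dioxide from a dioxazolone to an isocyanate (the Lossen type). The left side is one molecule, `O=[c:1]1[o:7][n:5][c:6](-[c:9]2cccc(Cc3ccccc3)c2)[o:8]1`. Its heterocycle has five members: two carbons, two oxygens and one nitrogen. Inside that ring, O7 links C1 to N5, O8 links C1 to C6, and N5 is bonded directly to C6. The right side is two separate molecules. One is carbon dioxide, `O=[C:1]=[O:7]`, built from C1, O7 and the unlabelled carbonyl oxygen. The other is the aryl isocyanate `[O:8]=[C:6]=[N:5][c:9]1cccc(Cc2ccccc2)c1`, whose isocyanate group is the chain of N5, C6 and O8. In that product the nitrogen stands directly on the benzene ring, at the position meta to the benzyl group. One bond is new on the product side: C9-N5 forms. Three bonds of the starting ring and its aryl link are gone: C9-C6 breaks, N5-O7 breaks and C1-O8 breaks. The aryl carbon C9 passes from C6 to N5. C6-O8 rises to a double bond, and O7-C1 rises to a double bond. Only the level of the energy changes: the geometries are those of B3LYP-D3(BJ)/def2-SVP; a reaction energy is the difference between the separate, relaxed molecules of the two sides; the energies are electronic, in the gas phase. The reaction energy of this step is -40.8 kcal/mol at B3LYP-D3(BJ)/def2-SVP, -44.6 kcal/mol at B3LYP-D3(BJ)/def2-TZVP, a shift of -3.8 kcal/mol. Within the class, over 256 counted steps, the same change of level shifts the reaction energy by -3.9 kcal/mol in the median, by -4.5 kcal/mol to -3.5 kcal/mol in eight of ten; this step, one of those counted, lies inside that span. For a further step of this class, the class's rule gives its reaction energy at B3LYP-D3(BJ)/def2-TZVP as the one at B3LYP-D3(BJ)/def2-SVP less 3.9 kcal/mol; the margin is 0.6 kcal/mol (how far the span above reaches from its median); what the margin covers is the shift's spread among the counted steps, not the error of either level. Applied to this step, the rule turns -40.8 kcal/mol into -44.7 kcal/mol (less 3.9 kcal/mol); the value computed at B3LYP-D3(BJ)/def2-TZVP is -44.6 kcal/mol; 0.1 kcal/mol apart, inside the margin.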